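Which bonds change in the step `[CH3:8][OH:7].C[C@H](c1ccoc1)[CH:5]=[O:9]>>[CH2:8]=[O:7].C[C@H](c1ccoc1)[CH2:5][OH:9]`, and how high is its barrier?

H8-C5 and H7-O9 have to be made, and H8-C8 and O7-H7 have to be broken. As drawn, from left to right, this step is an uncatalysed transfer of two hydrogens from an alcohol to a carbonyl group. The alcohol is methanol, `[CH3:8][OH:7]`: C8 carries three hydrogens, H8 among them, and a single bond to O7, and O7 carries H7. The carbonyl partner is the aldehyde `C[C@@H]([CH:5]=[O:9])c1ccoc1`. Its C5 is double-bonded to O9 and carries one hydrogen and a carbon substituent. That substituent carbon is a stereocentre as drawn, and it bears a methyl group, a hydrogen and a furan ring. The furan ring has five members, four carbons and one oxygen, and it is attached through a carbon that has no bond to the ring oxygen. Neither reactant carries a formal charge.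

On the carbon side, H8-C8 breaks and H8-C5 forms, which hands H8 from the methanol carbon to the aldehyde carbon. On the oxygen side, O7-H7 breaks and H7-O9 forms, which hands H7 from the methanol oxygen to the carbonyl oxygen. The products are formaldehyde, `[CH2:8]=[O:7]`, in which C8-O7 is now a double bond, and the alcohol `C[C@@H]([CH2:5][OH:9])c1ccoc1`, in which C5 bears two hydrogens and O9 bears the former H7 across a C5-O9 single bond. The stereocentre and the furan ring are drawn unchanged.

On geometries from B3LYP-D3(BJ)/def2-SVP throughout: electronic energies in the gas phase, with barriers from the separated molecules. +5.4 kcal/mol: by so much this step's barrier moves from B3LYP-D3(BJ)/def2-SVP, 20.9 kcal/mol, to B3LYP-D3(BJ)/def2-TZVP, 26.3 kcal/mol. The 123 steps of its class computed alike show +5.5 kcal/mol in the median for that change, eight of ten between +4.4 kcal/mol and +6.3 kcal/mol: this step lies inside that span. In eight of ten or more of these steps the class's median, added to the barrier at B3LYP-D3(BJ)/def2-SVP, gave the barrier at B3LYP-D3(BJ)/def2-TZVP to within 1.1 kcal/mol: on a next step of the class computed alike allow for that much. For this step the sum is 26.4 kcal/mol and the barrier at B3LYP-D3(BJ)/def2-TZVP 26.3 kcal/mol: 0.1 kcal/mol apart, within the allowance; with nothing added the two barriers lie 5.4 kcal/mol apart; this step is one of the 123 steps counted.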